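`CC/[CH:3]=[CH:9]/[CH2:6][S:4][C:7]#[N:8]`

Start with the ring of six atoms in which the bonds change: C3, C9, C6, S4, C7 and N8. Here is the step as drawn: `CC/[CH:3]=[CH:9]/[CH2:6][S:4][C:7]#[N:8]>>CC[C@@H:3]([CH:9]=[CH2:6])[N:8]=[C:7]=[S:4]`. What do you see on the left? C3 and C9 share a double bond, C9 is joined to C6, C6 to S4 and S4 to C7, and C7 carries a triple bond to N8. An ethyl group hangs on C3. And on the right? C3 is bonded to N8, C7 holds double bonds to both N8 and S4, and the carbon-carbon double bond now lies between C9 and C6. So N8-C3 forms and S4-C6 breaks. C9-C3 drops to a single bond, C6-C9 rises to a double bond, and C7-S4 rises to a double bond. N8-C7 is drawn triple on the left and double on the right.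

As drawn, from left to right, this step is a [3,3]-sigmatropic rearrangement of an allylic cyanate or thiocyanate to an isocyanate or isothiocyanate.

Now to the energy of this saddle point, and you have three questions to keep in mind. How high is the barrier? From where do you count it? What happens to the number when you change the level of theory?

Let us fix the convention: the level is ωB97M-V/def2-TZVP//B3LYP-D3(BJ)/def2-SVP in the gas phase and the energies are given in electronic energy, unless something else is named; a barrier is counted from the reactant at its lowest located minimum. On that footing, the calculation gives a barrier in electronic energy above the reactant at its lowest located minimum at ωB97M-V/def2-TZVP//B3LYP-D3(BJ)/def2-SVP in the gas phase that comes to 25.4 kcal/mol.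

Is that the only place to start counting? The minimum at the reactant end of the path is a starting point of its own. Take it as your zero and you have a barrier in electronic energy above the minimum at the reactant end of the path at ωB97M-V/def2-TZVP//B3LYP-D3(BJ)/def2-SVP in the gas phase that comes to 25.1 kcal/mol.

Now for the level of theory. What does each one give for this same saddle point? With the saddle point and the minima on both sides kept as optimised at B3LYP-D3(BJ)/def2-SVP, the barrier in electronic energy above the reactant at its lowest located minimum in the gas phase comes to 17.2 kcal/mol at B3LYP-D3(BJ)/def2-SVP, 18.2 kcal/mol at B3LYP/6-31G(d), 18.0 kcal/mol at B3LYP-D3(BJ)/def2-TZVP, 21.5 kcal/mol at PBE0-D3(BJ)/def2-TZVP and 25.4 kcal/mol at ωB97M-V/def2-TZVP.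

How does each of these compare with the level of the geometries themselves? Take them one at a time. In electronic energy in the gas phase, the change from B3LYP-D3(BJ)/def2-SVP to B3LYP/6-31G(d)//B3LYP-D3(BJ)/def2-SVP moves the barrier, counted from the reactant at its lowest located minimum, by 1.0 kcal/mol, which counts as about the same. Next, in electronic energy in the gas phase, the change from B3LYP-D3(BJ)/def2-SVP to B3LYP-D3(BJ)/def2-TZVP//B3LYP-D3(BJ)/def2-SVP moves the barrier, counted from the reactant at its lowest located minimum, by 0.8 kcal/mol, which counts as about the same. Then, in electronic energy in the gas phase, the change from B3LYP-D3(BJ)/def2-SVP to PBE0-D3(BJ)/def2-TZVP//B3LYP-D3(BJ)/def2-SVP raises the barrier, counted from the reactant at its lowest located minimum, by 4.3 kcal/mol.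

And where does the step lead? The step has a reaction energy in electronic energy between the minima at the two ends of the path at B3LYP-D3(BJ)/def2-SVP in the gas phase that comes to -10.5 kcal/mol. The step shows a reaction energy in electronic energy between the minima at the two ends of the path at ωB97M-V/def2-TZVP//B3LYP-D3(BJ)/def2-SVP in the gas phase that comes to -3.3 kcal/mol.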